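The bonds to make and break stand in the labelled reaction `N#Cc1ccc(/[CH:6]=[CH:1]\[CH2:2][O:8][C:9]#[N:4])cc1>>N#Cc1ccc([C@@H:6]([N:4]=[C:9]=[O:8])[CH:1]=[CH2:2])cc1`: N4 of the cyanate group bonds to C6 at the other end of the allyl part, forming N4-C6, and O8 leaves the methylene carbon C2 as O8-C2 breaks. The starting molecule is an allyl cyanate. In its cyanate group, C9 is triple-bonded to N4 and single-bonded to O8, and O8 is joined to C2. C2 stands on C1, and C1 is double-bonded to C6. C6 carries one hydrogen and a benzene ring, and a cyano group sits para to C6 on that ring. The alkene is drawn cis, with C2 and the ring on the same side of C1-C6. At the transition state, N4, C9, O8, C2, C1 and C6 form a ring of six atoms. In the same step, C9-O8 rises to a double bond, N4-C9 goes from a triple to a double bond, C1-C6 drops to a single bond and C2-C1 rises to a double bond. The product is an isocyanate in which C6, now a stereocentre, bears the nitrogen and C2 is the methylene end of a new vinyl group.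

Of this reaction's class 47 reactions are computed by us and summarised on a card (the numbers of one class's reactions, counted together); each is, as drawn, a [3,3]-sigmatropic rearrangement of an allylic cyanate or thiocyanate to an isocyanate or isothiocyanate; these reactions all start from an allyl cyanate. From one of the card's reactions to the next the (Z) group on the end carbon of the allyl part of the cyanate changes; nothing else that is drawn differs among them. All energies here are electronic, at ωB97M-V/def2-TZVP//B3LYP-D3(BJ)/def2-SVP in the gas phase, and a barrier is measured from the minimum at the reactant end of the path. On the card the middle eight tenths of the barriers run from 13.8 kcal/mol to 21.0 kcal/mol, around a median of 18.9 kcal/mol. The card's test on itself: each member is left out in turn and given the median of the others; the mean absolute error is 1.7 kcal/mol, and 70% of the estimates lie within two kcal/mol. Without this reaction in the count the card's median, its estimate, is 18.9 kcal/mol. 19.2 kcal/mol is the barrier from this reaction's own calculation. Of the card's barriers eight in ten fill a range, and this one lies inside it. The estimate came out 0.3 kcal/mol too low, a miss smaller than the card's mean error of 1.7 kcal/mol. At the saddle point, for N4-C6 eight of ten of the card's reactions have 2.42 Å to 2.66 Å, the card estimates 2.52 Å, and the calculation gives 2.52 Å; for O8-C2 eight of ten of the card's reactions have 2.02 Å to 2.08 Å, the card estimates 2.04 Å, and the calculation gives 2.04 Å.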